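Question: in `CC(C)[C:5](C)=[CH2:6].C[C:9](=[O:7])[O:2][OH:10]>>CC(C)[C@@:5]1(C)[CH2:6][O:10]1.C[C:9]([OH:7])=[O:2]`, is it the peracid oxygen bonded to the carbonyl carbon whose charge changes most toward the negative on the way to the transition state?

Answer. The alkene `CC(C)[C:5](C)=[CH2:6]` has a methylene end and an inner carbon with a methyl and an isopropyl group. The peracid `C[C:9](=[O:7])[O:2][OH:10]` ends in a hydroxyl oxygen. The products are the epoxide `CC(C)[C@@:5]1(C)[CH2:6][O:10]1` and acetic acid `C[C:9]([OH:7])=[O:2]`. C6-O10, C5-O10 and H10-O7 form; O10-H10 and O10-O2 break. For the alkene and the peracid, as for the epoxide and the acid, each end of the path is one complex in which the molecules lie side by side.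

Atom by atom, the IAO charge, at B3LYP-D3(BJ)/def2-SVP, in e at the reactant end of the path, then at the transition state, then at the product end: C6 -0.33, -0.21, -0.08; C5 0.04, 0.14, 0.22; O10 -0.33, -0.37, -0.39; H10 0.35, 0.34, 0.34; O2 -0.16, -0.34, -0.47; C9 0.52, 0.52, 0.53; O7 -0.45, -0.52, -0.49.

O2 is the peracid oxygen that joins the carbonyl carbon C9 to the outer oxygen O10, and on the way to the transition state O2 has become more negative by 0.18 e: the largest such shift among the named atoms. C6 is the methylene end of the double bond in the alkene, and on the way to the transition state C6 has become more positive by 0.12 e: the largest such shift among the named atoms.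

The Wiberg bond orders (IAO basis, at B3LYP-D3(BJ)/def2-SVP) of the bonds that change, again at the reactant end of the path, the transition state and the product end: C6-O10 0.01, 0.34, 0.93; C5-O10 0.01, 0.24, 0.88; H10-O7 0.05, 0.15, 0.73; O10-H10 0.77, 0.71, 0.12; O10-O2 0.97, 0.52, 0.00; O2-C9 1.10, 1.33, 1.76; C6-C5 1.89, 1.50, 0.99; C9-O7 1.75, 1.57, 1.13.

O10-O2 is the oxygen-oxygen bond of the peracid, O10-H10 the bond of its outer oxygen to hydrogen, and at the transition state O10-O2, which breaks, has gone through 47% of its change in bond order, the most among the bonds that form or break, and O10-H10, which breaks, through 9%, the least. The synchronicity at the transition state is 0.72: it is counted only over the bonds that form or break (C6-O10, C5-O10, H10-O7, O10-H10 and O10-O2), not over those that only change their order, and 1 would mean that all of them have gone through the same share of their change in bond order. Reactant end of the path, transition state, product end: in that order, the sum of the Wiberg orders of the changing bonds that end at one atom: O2 (O10-O2 and O2-C9): 2.07, 1.85, 1.76, the transition state's neither the lowest nor the highest of the three by as much as 0.10; C6 (C6-O10 and C6-C5): 1.90, 1.84, 1.92, all three within 0.10 of each other.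

For the passage of O10 from the peracid onto the two alkene carbons the calculation gives a 20.7 kcal/mol barrier in electronic energy above the separated molecules at ωB97M-V/def2-TZVP//B3LYP-D3(BJ)/def2-SVP in the gas phase.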